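The question is how far along its path the saddle point of this step lies, and where that places the step among others of its class.

The structures as drawn, `c1cc([C@H:6]2[CH:4]=[CH:5][CH2:9][N:1]=[N:7]2)co1>>c1cc(/[CH:6]=[CH:4]/[CH:5]=[CH2:9])co1.[N:7]#[N:1]`, put one group on the reacting atoms: a furan ring on C6, which also holds one hydrogen. The furan ring is joined to C6 through a ring carbon that has no bond to the ring oxygen. C6 is drawn as a stereocentre. Next to it stands C4, which bears one hydrogen, and C5 likewise bears one hydrogen; C4 and C5 are joined by a double bond. C9 is a methylene carbon with two hydrogens and no other group. N1 and N7 carry no group at all and are joined by a double bond. The two ends of the azo unit are thus unlike as drawn: N7 is bonded to C6, the carbon with the furan ring, and N1 is bonded to C9, the methylene carbon. The reactant `[CH:5]1=[CH:4][C@H:6](c2ccoc2)[N:7]=[N:1][CH2:9]1` is a six-membered ring of four carbons and two nitrogens, and its atoms run in the order C6, C4, C5, C9, N1, N7 and back to C6.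

The step drawn here, read from left to right, is a retro-Diels-Alder loss of dinitrogen from a 3,6-dihydropyridazine to a diene.

Two bonds break, C6-N7 and C9-N1, and as drawn no new bond forms between atoms that were apart. Each of the two is a single bond from a ring carbon to a ring nitrogen, and their loss opens the ring and parts the molecule into two products. N1-N7 becomes the triple bond of dinitrogen, `[N:7]#[N:1]`, in which each nitrogen is bonded to the other nitrogen alone. C6-C4 rises to a double bond. C5-C9 rises to a double bond. C4-C5 drops to a single bond. The four carbons stay linked as a chain and make up the diene `[CH2:9]=[CH:5]/[CH:4]=[CH:6]/c1ccoc1`. At one end of that chain C6 keeps its hydrogen and its furan ring, and at the other end C9 is a terminal methylene with its two hydrogens. The furan ring itself appears in no bond change of this step. How far have C6-N7 and C9-N1 come at the saddle point?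

At B3LYP-D3(BJ)/def2-SVP in the gas phase: electronic energies, counted from the minimum at the reactant end of the path; a bond's progress is the share made of its change in Wiberg bond order between the path's two ends. This step's barrier is 5.4 kcal/mol and its reaction energy -36.9 kcal/mol. The saddle point in numbers: C6-N7 1.91 Å (bond order 0.54) and C9-N1 1.69 Å (bond order 0.71). 33%: so far, on the mean, the two breaking bonds have come at the saddle point; over 274 steps of the class, computed alike, the median is 38%, and the middle eight tenths run from 35% to 41%: this step lies under the lower end of that span. Halved at the median of their reaction energies, -31.5 kcal/mol, these steps show a median of 38% at the saddle points of the more downhill half and of 39% in the other half: within a point of each other: in this class the two halves do not part; this step is of the more downhill half. Its class beside two others computed alike, in the order of their median reaction energies; each gives that median and the median of how far the bonds have come at the saddle points: this step's own class, 274 steps: -31.5 kcal/mol, 38%; 54 steps of the kind a ring closure of an alpha-diazoimine to a 1,2,3-triazole: -22.4 kcal/mol, 20%; 34 steps of the kind a [2+2] cycloreversion of a beta-lactam to an alkene and an isocyanate: +13.8 kcal/mol, 66%. A next step of this step's class has 3 points to allow for around the class's median: eight of ten or more of its steps keep within that.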